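Bonds to make and bonds to cut down, from `CC(C)/[CH:8]=[S+:9]/[O-:2].Fc1ccccc1[C:1]#[CH:5]>>CC(C)[C@H:8]1[S:9][O:2][C:1](c2ccccc2F)=[CH:5]1`: the new ones are C8-C5 and O2-C1, while C8-S9 drops to a single bond and C5-C1 drops to a double bond. The step drawn here, read from left to right, is a 1,3-dipolar cycloaddition of a sulfine (a thiocarbonyl oxide) to an alkyne.

The sulfine `CC(C)/[CH:8]=[S+:9]/[O-:2]` brings a chain of three atoms: C8, S9, O2. C8 carries one hydrogen and an isopropyl group and is double-bonded to S9. S9 carries the formal plus charge. O2 is bonded to S9 alone and carries the formal minus charge. As drawn, the isopropyl group and O2 stand trans across C8-S9.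

The alkyne `[CH:5]#[C:1]c1ccccc1F` brings two carbons. C1 is the internal one and bears an aryl ring with a fluorine ortho to the alkyne. C5 is the terminal one and bears one hydrogen.

The pairing matters when reading the drawing: C8 links to the terminal carbon C5, and O2 links to the aryl-bearing carbon C1. Nothing breaks outright, as every pair of atoms bonded in the reactants is still bonded in the product. S9-O2 is drawn single on both sides of the arrow.

The product `CC(C)[C@@H:8]1[CH:5]=[C:1](c2ccccc2F)[O:2][S:9]1` is a neutral five-membered ring of C8, S9, O2, C1 and C5, with sulfur and oxygen as neighbours. C8 is now a drawn stereocentre bearing hydrogen, isopropyl, S9 and C5. C1 now bears O2 beside its aryl ring, and S9 and O2 carry no formal charge.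

Gas phase, electronic energies, barriers from the separated molecules; the geometries come from B3LYP-D3(BJ)/def2-SVP. At B3LYP-D3(BJ)/def2-SVP this step's barrier is 9.4 kcal/mol, at B3LYP-D3(BJ)/def2-TZVP 16.3 kcal/mol: a move by +6.9 kcal/mol. Over 511 steps of the class, computed alike, that change has a median of +8.2 kcal/mol; its middle eight tenths run from +6.9 kcal/mol to +9.8 kcal/mol: this step lies at the lower edge of that span. In eight of ten or more of these steps the class's median, added to the barrier at B3LYP-D3(BJ)/def2-SVP, gave the barrier at B3LYP-D3(BJ)/def2-TZVP to within 1.6 kcal/mol: on a next step of the class computed alike allow for that much. Held against this step: the sum, 17.6 kcal/mol, lies 1.3 kcal/mol from the barrier at B3LYP-D3(BJ)/def2-TZVP, 16.3 kcal/mol: inside the allowance.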